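Start with what is drawn. The first molecule, `C=C[C:5]#[N+:6][O-:4]`, is a linear unit of carbon, nitrogen and oxygen: C5 carries a vinyl group and is triply bonded to N6, which holds a formal positive charge, and O4 at the end holds the formal negative charge. The second molecule, `CC[C:1](C(=O)OC)=[CH2:9]`, is an alkene. Its inner carbon C1 bears an ethyl group and a methyl ester group, while C9 is a plain methylene end with nothing but hydrogens on it.

The product `C=C[C:5]1=[N:6][O:4][CH2:9][C@@:1]1(CC)C(=O)OC` tells which ends meet. C5-C1 forms and O4-C9 forms, two new bonds in the same step. C5-N6 drops to a double bond and C1-C9 drops to a single bond. C1 ends up with four carbon neighbours: C5, C9, the ethyl group and the ester carbon. At the saddle point the reacting atoms form a ring of five atoms, and the calculation has the ester carbonyl group s-trans to the reacting C1-C9 double bond.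

The geometries of the saddle point and of the minima on both sides were optimised at B3LYP-D3(BJ)/def2-SVP; any other level here is a single point on those structures. How high is the barrier at the geometry's own level, and how much energy is set free? On conventions, what follows is electronic energy at B3LYP-D3(BJ)/def2-SVP in the gas phase wherever nothing else is named, with each barrier counted from the separated molecules. The climb to the saddle point comes out as a 7.3 kcal/mol barrier in electronic energy above the separated molecules at B3LYP-D3(BJ)/def2-SVP in the gas phase. For the whole step the calculation finds a reaction energy of -40.9 kcal/mol in electronic energy between the separate, relaxed molecules of the two sides at B3LYP-D3(BJ)/def2-SVP in the gas phase.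

What does the same saddle point give at the other levels? The level with the closest name comes next, and here the result is a 16.1 kcal/mol barrier in electronic energy above the separated molecules at B3LYP/def2-SVP//B3LYP-D3(BJ)/def2-SVP in the gas phase. As for the shift, set against B3LYP-D3(BJ)/def2-SVP, B3LYP/def2-SVP//B3LYP-D3(BJ)/def2-SVP raises the barrier, counted from the separated molecules, by 8.7 kcal/mol, both in electronic energy in the gas phase. The ring-forming step as a whole is computed with a reaction energy of -31.2 kcal/mol in electronic energy between the separate, relaxed molecules of the two sides at B3LYP/def2-SVP//B3LYP-D3(BJ)/def2-SVP in the gas phase.

The remaining level differs in its whole name. Its single points yield an 11.9 kcal/mol barrier in electronic energy above the separated molecules at ωB97M-V/def2-TZVP//B3LYP-D3(BJ)/def2-SVP in the gas phase. The product side comes with a reaction energy of -47.4 kcal/mol in electronic energy between the separate, relaxed molecules of the two sides at ωB97M-V/def2-TZVP//B3LYP-D3(BJ)/def2-SVP in the gas phase. For the barrier, set against B3LYP-D3(BJ)/def2-SVP, ωB97M-V/def2-TZVP//B3LYP-D3(BJ)/def2-SVP raises the barrier, counted from the separated molecules, by 4.5 kcal/mol, both in electronic energy in the gas phase.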